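The reactant is a chain in which one nitrogen joins an isopropenyl carbon, bearing a methylene group and a methyl group, to an amidine carbon, bearing an amino group and a second methyl group.

`C=[C:1](/[N:7]=[C:3](/N)[CH3:4])[CH3:2]>>C=[C:1]=[N:7][C:3](N)=[CH2:4].[CH4:2]`

As drawn, C2-H4 forms, while C4-H4 and C2-C1 break, and methane leaves a cumulated chain that carries an amino-substituted vinyl group on nitrogen. The reacting atoms form a ring of six atoms at the transition state. For the methane and its partner, at the product end of the path the product molecules lie side by side in one complex.

Atom by atom, the IAO charge, at B3LYP-D3(BJ)/def2-SVP, in e at the reactant end of the path, then at the transition state, then at the product end: H4 0.14, 0.18, 0.14; C4 -0.43, -0.45, -0.42; C3 0.28, 0.27, 0.22; N7 -0.35, -0.32, -0.24; C1 0.14, 0.18, 0.23; C2 -0.39, -0.54, -0.54.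

C2 is the carbon of the methyl group on the isopropenyl carbon, and it ends as the carbon of methane. In the calculation, on the way to the transition state C2 has become more negative by 0.15 e: the largest such shift among the named atoms.

Signs left aside, there is more charge on the named atoms at the transition state than at the reactant end of the path or at the product end.

The Wiberg bond orders (IAO basis, at B3LYP-D3(BJ)/def2-SVP) of the bonds that change, again at the reactant end of the path, the transition state and the product end: C2-H4 0.00, 0.49, 0.97; C4-H4 0.95, 0.40, 0.00; C2-C1 1.02, 0.37, 0.00; C4-C3 1.00, 1.31, 1.73; C3-N7 1.70, 1.30, 1.03; C1-N7 1.11, 1.58, 2.00.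

Over the bonds that form or break (C2-H4, C4-H4 and C2-C1), and not over those that only change their order, the synchronicity at the transition state comes to 0.94; at 1 all of them would have gone through the same share of their change in bond order.

H4 starts on C4, the methyl carbon next to the amidine carbon, and ends on C2. C4-H4 and C2-H4 make up 50% and 49% of the stretching of the three forming and breaking bonds in the transition state's imaginary mode (1467i cm-1): the largest shares.

Two of the changing bonds end at C2, one to the hydrogen that arrives and one to the isopropenyl carbon that it leaves. The Wiberg orders of an atom's own changing bonds, summed at the reactant end of the path, then at the transition state, then at the product end: C2 (C2-H4 and C2-C1): 1.02, 0.86, 0.97, with its lowest value at the transition state.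

For the departure of methane from this chain the calculation gives a barrier of 86.3 kcal/mol in electronic energy above the minimum at the reactant end of the path at ωB97M-V/def2-TZVP//B3LYP-D3(BJ)/def2-SVP in the gas phase.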